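Reading off the drawing: the left partner `FC(F)C#[N+][S-]` has a difluoromethyl group on its carbon, and the right partner `CO[C@@H](C)C=O` is an aldehyde whose carbonyl carbon stands next to a carbon carrying a methoxy group and a methyl group. The whole step with labels: `FC(F)[C:8]#[N+:3][S-:9].CO[C@@H](C)[CH:7]=[O:1]>>CO[C@@H](C)[C@H:7]1[C:8](C(F)F)=[N:3][S:9][O:1]1`. The step drawn here, read from left to right, is a 1,3-dipolar cycloaddition of a nitrile sulfide to a carbonyl group. This way round is one of two ways in which these two partners could add; calculation alone does not settle which way such partners take in an experiment.

In the labelled nitrile sulfide the chain runs C8, N3, S9, with a triple bond between C8 and N3, a formal plus charge on N3 and a formal minus charge on S9. In the aldehyde, C7 and O1 are the two ends of the carbonyl double bond, and the carbon next to C7 is a stereocentre drawn with a defined configuration. The product is one neutral molecule holding a five-membered ring of C7, C8, N3, S9 and O1. Two bonds are new on that side: C8-C7 joins the carbon end of the nitrile sulfide to the carbonyl carbon, and S9-O1 joins its sulfur end to the carbonyl oxygen. No bond is gone outright. C8-N3 is drawn as a double bond on the product side, and C7-O1 drops to a single bond. C7 is a new stereocentre in the product, also drawn with a defined configuration.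

The geometries, the harmonic frequencies and the energies all come from one level, B3LYP-D3(BJ)/def2-SVP in the gas phase; in this class two molecules become one; both reaction energies are taken between the separate, relaxed molecules of the two sides, the reactant side's energy being taken off the product side's; free energies are for ideal gases at 298.15 K, each species at 1 atm. A correction of +17.0 kcal/mol leads from this step's reaction energy of -24.9 kcal/mol in electronic energy to -7.9 kcal/mol in free energy. +14.5 kcal/mol is the entropy term by itself: two freely moving molecules have become one, which trades translation and rotation for vibration; beside the entropy term stands +2.5 kcal/mol of zero-point energy and thermal enthalpy. Leaving the class aside and counting all 22,021 computed steps in which two molecules become one, none larger than 28 non-hydrogen atoms, the correction has a median of +18.1 kcal/mol, and four in five lie between +16.1 kcal/mol and +19.7 kcal/mol; for a step whose class is not counted, that gives: electronic reaction energy plus 18.1 kcal/mol, margin 2.0 kcal/mol. The margin is too narrow for some kinds of joining, though, whose correction is only about 15 kcal/mol. For the 63 steps counted in this class alone the correction has a median of +17.1 kcal/mol and spans +15.7 kcal/mol to +18.1 kcal/mol in four cases of five; this step lies inside that range. For a further step of the class: add 17.1 kcal/mol to its electronic reaction energy to obtain the one in free energy; margin 1.4 kcal/mol, as far as that range reaches from the median; both margins are on the correction between the two kinds of energy, neither on the level's own error. This step by the coarser rule: -6.8 kcal/mol, against -7.9 kcal/mol from the calculation, a gap of 1.1 kcal/mol, inside that rule's margin of 2.0 kcal/mol. With the class known, -24.9 kcal/mol plus 17.1 kcal/mol comes to -7.8 kcal/mol, which leaves 0.1 kcal/mol to the computed -7.9 kcal/mol, inside the class's margin of 1.4 kcal/mol; here the class's rule comes nearer. On the same geometries the more reliable ωB97M-V/def2-TZVP gives this step an electronic reaction energy of -35.7 kcal/mol.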